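`C[C:8](=[S:1])[O:5][c:2]1ccccc1-c1ccc(Br)cc1`

Note for later: take this one atom by atom. C8 carries a methyl group, a double bond to S1 and a single bond to O5. O5 in turn is bonded to C2, a carbon of a benzene ring. The ring carbon next to C2 bears a second benzene ring, and that second ring has a bromine on the carbon opposite the link between the rings. S1 is terminal in the reactant: it reaches C2 only through C8 and O5. The reaction as drawn: `C[C:8](=[S:1])[O:5][c:2]1ccccc1-c1ccc(Br)cc1>>C[C:8]([S:1][c:2]1ccccc1-c1ccc(Br)cc1)=[O:5]`.

As drawn, from left to right, this step is a 1,3 shift of an aryl group from oxygen to sulfur in O-aryl thiono compounds.

Reading across the arrow, C2 has lost O5 and gained S1, so C2-S1 forms and C2-O5 breaks. On the drawing, O5-C8 rises to a double bond and C8-S1 drops to a single bond. In the product C8 carries the methyl group, a double bond to O5 and a single bond to S1, and S1 is bonded to C2. C2 is a ring carbon on both sides and stays in its ring. The bromine and the link between the two rings are drawn the same on both sides, no hydrogen moves, and neither side carries a formal charge. Nothing leaves and nothing comes in: the two sides hold the same atoms, so reactant and product are isomers. The drawn changes are all among four atoms: C2, O5, C8 and S1.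

To follow those atoms I need the conventions in one place. By bond order is meant the Wiberg bond order in the IAO basis, by charge the IAO charge. Here the level is B3LYP-D3(BJ)/def2-SVP in the gas phase, energies are told in electronic energy and a barrier is measured from the minimum at the reactant end of the path, save where something else is named.

On the path, keep an eye on C2 and the two atoms S1 and O5. Once 4% of the stretch of the path in which the bonds change lies behind, the electronic energy at B3LYP-D3(BJ)/def2-SVP in the gas phase has come to 18.0 kcal/mol above the minimum at the reactant end of the path; C2-S1 measures 2.58 Å (bond order 0.07), C2-O5 measures 1.48 Å (0.89).

Where does the transition state lie? 50% of the stretch of the path in which the bonds change lies before the transition state. Judged by how far the bond changes have come at the transition state, 54% on average (under 40% early, over 60% late), the transition state is central; the per cent of the stretch says where it lies on the way, which is another measure.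

And how high is it? The calculation gives a barrier of 42.0 kcal/mol at B3LYP-D3(BJ)/def2-SVP in the gas phase, in electronic energy, above the minimum at the reactant end of the path. Beside it stands a barrier of 44.3 kcal/mol at ωB97M-V/def2-TZVP//B3LYP-D3(BJ)/def2-SVP in the gas phase, in electronic energy, above the minimum at the reactant end of the path. Along the path the bonds change in one stage.

What do C2-S1 and C2-O5 look like at the transition state? Once 50% of the stretch of the path in which the bonds change lies behind, the electronic energy at B3LYP-D3(BJ)/def2-SVP in the gas phase has come to 42.0 kcal/mol above the minimum at the reactant end of the path; C2-S1 measures 2.30 Å (bond order 0.53), C2-O5 measures 1.88 Å (0.43).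

Next, the path goes on beyond the point at 50% of that stretch: the energy there is still 51.3 kcal/mol above the minimum at the product end of the path. The step comes with a -9.3 kcal/mol reaction energy at B3LYP-D3(BJ)/def2-SVP in the gas phase, in electronic energy, between the minima at the two ends of the path.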